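We stand at the reactant end of the path, with two separate molecules on the board and every bond as drawn in them. The step, with its labels, is `C=C[C:4](C(=O)OC)=[N+:8]=[N-:6].C[C:7]#[C:3]C(F)(F)F>>C=C[C@@:4]1(C(=O)OC)[N:8]=[N:6][C:3](C(F)(F)F)=[C:7]1C`.

As drawn, from left to right, this step is a 1,3-dipolar cycloaddition of a diazo compound to an alkyne.

Let us read the left side atom by atom. In the diazo compound C4 carries a vinyl group and a methyl ester group, and its third neighbour is N8. N8 holds the formal plus charge and is bonded on to N6, the terminal nitrogen, which holds the formal minus charge. In the alkyne, C7 bears a methyl group, C3 bears the trifluoromethyl group, and the two are joined by a triple bond.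

Now the right side. Two bonds form, C4-C7 and N6-C3, and the atoms C4, N8, N6, C3 and C7 make a ring of five atoms as drawn. C4 has four neighbours there: the vinyl carbon, the ester carbon, N8 and C7. C4-N8 drops to a single bond. C7-C3 stands as a double bond on the right side, with the methyl group still on C7 and the trifluoromethyl group still on C3. The formal charges are gone from the drawing.

Two conventions come next. What follows is electronic energy at B3LYP-D3(BJ)/def2-SVP in the gas phase, with each barrier counted from the complex of the two partners, wherever nothing else is named. The bond orders are of Wiberg's kind, in the IAO basis.

We fix our eyes on the pairs C4 and C7, N6 and C3, the atoms of the two forming bonds. The point at 2% of the stretch of the path in which the bonds change has an electronic energy at B3LYP-D3(BJ)/def2-SVP in the gas phase of 15.2 kcal/mol above the complex of the two partners, with 2.69 Å for C4-C7 (bond order 0.05), 2.51 Å for N6-C3 (0.06).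

How high does the path climb? The calculation gives a 23.5 kcal/mol barrier in electronic energy above the complex of the two partners at B3LYP-D3(BJ)/def2-SVP in the gas phase. Beside it stands a 25.0 kcal/mol barrier in electronic energy above the complex of the two partners at ωB97M-V/def2-TZVP//B3LYP-D3(BJ)/def2-SVP in the gas phase.

Where does the transition state lie? The transition state lies at 38% of the stretch of the path in which the bonds change. The ring that the reacting atoms form there has five atoms, and the ester carbonyl is s-trans, its oxygen on the side of its bond to C4 away from the double bond C4-N8.

How far have C4-C7 and N6-C3 come there in bond order? The two forming bonds have made 29% of their change in bond order at the transition state, on average: by that measure (under 40% early, over 60% late) it is early; where it lies on the way, in per cent of the stretch, is another measure. Along the path the bonds change in one stage.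

We return to C4-C7 and N6-C3 on the other side of the transition state. The point at 97% of the stretch of the path in which the bonds change has an electronic energy at B3LYP-D3(BJ)/def2-SVP in the gas phase of 16.6 kcal/mol below the complex of the two partners, with 1.64 Å for C4-C7 (bond order 0.90), 1.52 Å for N6-C3 (1.00).

The point at 97% of that stretch is not the path's end: its energy stands 13.6 kcal/mol above the minimum at the product end of the path. For the step the calculation finds a -30.2 kcal/mol reaction energy in electronic energy between the minima at the two ends of the path at B3LYP-D3(BJ)/def2-SVP in the gas phase.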